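Two bonds have to be made in `C=C/[CH:7]=[N+:2](/C)[CH2-:8].COC(=O)OC[C:5]#[CH:4]>>C=C[C@@H:7]1[N:2](C)[CH2:8][C:5](COC(=O)OC)=[CH:4]1`: C7-C4 and C8-C5, both between carbon atoms. As drawn, from left to right, this step is a 1,3-dipolar cycloaddition of an azomethine ylide to an alkyne. In the ylide, C7 carries a hydrogen and a vinyl group and is joined by a double bond to N2, which bears a methyl group and a formal positive charge. N2 is also bonded to C8, a methylene end with a formal negative charge. C7 and C8 are thus the two ends of the ylide, linked through N2. The alkyne is terminal: C4 holds a hydrogen, and C5 holds a methylene group that leads through oxygen to a methyl carbonate. Each end of the ylide meets one end of the alkyne, C7 at C4 and C8 at C5, so a ring closes through N2. On the product side, C7-N2 drops to a single bond, and C4-C5 is drawn as a double bond where the alkyne has a triple bond. The vinyl group, the methyl group on N2 and the carbonate chain are drawn alike on both sides. The product carries no formal charges and holds a five-membered ring with one nitrogen atom and one carbon-carbon double bond. In that ring, C7 holds four different substituents: a hydrogen, the vinyl group, N2 and C4.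

What follows is electronic energy at B3LYP-D3(BJ)/def2-SVP in the gas phase, with each barrier counted from the complex of the two partners, wherever nothing else is named. The charges are IAO charges and the bond orders are of Wiberg's kind, in the IAO basis. The distances to watch along the path are those from C7 to C4 and from C8 to C5. The point at 25% of the stretch of the path in which the bonds change has an electronic energy at B3LYP-D3(BJ)/def2-SVP in the gas phase of 5.7 kcal/mol above the complex of the two partners, with 2.56 Å for C7-C4 (bond order 0.15), 2.50 Å for C8-C5 (0.17).

Where does the transition state lie? 31% of the stretch of the path in which the bonds change lies before the transition state. How high is the barrier? The calculation gives a 5.9 kcal/mol barrier in electronic energy above the complex of the two partners at B3LYP-D3(BJ)/def2-SVP in the gas phase. Beside it stands a 5.3 kcal/mol barrier in electronic energy above the complex of the two partners at ωB97M-V/def2-TZVP//B3LYP-D3(BJ)/def2-SVP in the gas phase. How far have the two forming bonds changed at the transition state? At the transition state the two forming bonds stand, on average, at 21% of their change in bond order; under 40% counts as early and over 60% as late, so it is early; the per cent of the stretch measures something else, the place on the way. The path runs in one stage.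

The bonds to look at stay C7-C4 and C8-C5. The point at 74% of the stretch of the path in which the bonds change has an electronic energy at B3LYP-D3(BJ)/def2-SVP in the gas phase of 24.9 kcal/mol below the complex of the two partners, with 1.95 Å for C7-C4 (bond order 0.75), 1.82 Å for C8-C5 (0.81). From the point at 74% of that stretch the energy has 45.8 kcal/mol yet to fall to the minimum at the product end of the path. The step comes with a reaction energy that comes to -70.7 kcal/mol in electronic energy between the minima at the two ends of the path at B3LYP-D3(BJ)/def2-SVP in the gas phase.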